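Which bonds have to be made and broken in `c1cc[c:7]([O:8]/[CH:6]=[N:5]/C2CCCC2)cc1>>c1cc[c:7]([N:5](C2CCCC2)[CH:6]=[O:8])cc1`?

C7-N5 has to be made and C7-O8 has to be broken. The step drawn here, read from left to right, is a Chapman rearrangement. Let us take the two molecules in turn. On the left stands a phenyl formimidate, a neutral open-chain molecule apart from its two rings. Its central carbon, C6, carries one hydrogen, a single bond to O8 and a double bond to N5. O8 links C6 to C7, a carbon of an unsubstituted benzene ring, and C7 carries no hydrogen. N5 has two partners on this side: C6 and one carbon of a cyclopentyl group, a saturated ring of five carbons. On the right stands a neutral formamide, an isomer of the molecule on the left. N5 is now an amide nitrogen with three partners, C7, C6 and the cyclopentyl carbon, and it carries no hydrogen. O8 has C6 as its single partner, and the two of them, with the hydrogen on C6, make up a formyl group on N5. The ring carbon C7 passes from O8 to N5, across the three-atom chain O8, C6, N5. O8-C6 rises to a double bond. C6-N5 drops to a single bond.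

Only the level of the energy changes: the geometries are those of B3LYP-D3(BJ)/def2-SVP; reaction energies are differences between the reactant and the product, each at its lowest located minimum; the energies are electronic, in the gas phase. The reaction energy of this step is -18.5 kcal/mol at M06-2X/def2-TZVP, -19.2 kcal/mol at ωB97M-V/def2-TZVP: a shift of -0.7 kcal/mol. Over 151 counted steps of this class, the median shift is -1.2 kcal/mol and eight of ten fall between -1.7 kcal/mol and -0.7 kcal/mol; this step is among those counted and lies at the upper end of that span. On a further step of the class, take 1.2 kcal/mol off its reaction energy at M06-2X/def2-TZVP to estimate the one at ωB97M-V/def2-TZVP; the margin is 0.5 kcal/mol (how far the span above reaches from its median); that margin is on the change of level alone. This step by the rule: -18.5 kcal/mol less 1.2 kcal/mol comes to -19.7 kcal/mol; the value computed at ωB97M-V/def2-TZVP is -19.2 kcal/mol, a gap of 0.5 kcal/mol, inside the margin.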